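In `CO[C:1](=[S:4])[O:5][c:3]1ccc(C2OCCO2)cc1>>CO[C:1]([S:4][c:3]1ccc(C2OCCO2)cc1)=[O:5]`, the bond C3-S4 has to be made and the bond C3-O5 has to be broken. C3 is a carbon of the benzene ring, and para to it stands a five-membered ring with two oxygens, which is drawn alike on both sides. C1 carries its methoxy group on both sides as well.

The step drawn here, read from left to right, is a 1,3 shift of an aryl group from oxygen to sulfur in O-aryl thiono compounds.

What else changes from left to right? On the left, C1 is drawn double to S4 and single to O5; on the right, the two are swapped. O5-C1 rises to a double bond, and C1-S4 drops to a single bond.

Where do the structures of this path come from? The saddle point and the minima on both sides were optimised at B3LYP-D3(BJ)/def2-SVP, and every other level here is a single point on those structures. Two questions stand open. How high is the saddle point above the reactant at each level? And how large is the gap between each single point and the geometry's own level, for this one saddle point?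

Start with the geometry's own level. What follows is electronic energy at B3LYP-D3(BJ)/def2-SVP in the gas phase, with each barrier counted from the reactant at its lowest located minimum, wherever nothing else is named. The path from the reactant to the saddle point carries a barrier of 44.1 kcal/mol in electronic energy above the reactant at its lowest located minimum at B3LYP-D3(BJ)/def2-SVP in the gas phase.

Now the single points, one level after another. The first brings a barrier of 43.0 kcal/mol in electronic energy above the reactant at its lowest located minimum at B3LYP/6-31G(d)//B3LYP-D3(BJ)/def2-SVP in the gas phase. The next yields a barrier of 48.0 kcal/mol in electronic energy above the reactant at its lowest located minimum at M06-2X/def2-TZVP//B3LYP-D3(BJ)/def2-SVP in the gas phase. The last returns a barrier of 42.9 kcal/mol in electronic energy above the reactant at its lowest located minimum at PBE0-D3(BJ)/def2-TZVP//B3LYP-D3(BJ)/def2-SVP in the gas phase.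

What of the two ends of the path, reactant and product, with the saddle point left aside? The geometry's own level has a -12.8 kcal/mol reaction energy in electronic energy between the reactant and the product, each at its lowest located minimum at B3LYP-D3(BJ)/def2-SVP in the gas phase. The first single point brings a -13.2 kcal/mol reaction energy in electronic energy between the reactant and the product, each at its lowest located minimum at B3LYP/6-31G(d)//B3LYP-D3(BJ)/def2-SVP in the gas phase. The next yields a -13.3 kcal/mol reaction energy in electronic energy between the reactant and the product, each at its lowest located minimum at M06-2X/def2-TZVP//B3LYP-D3(BJ)/def2-SVP in the gas phase. The last returns a -15.4 kcal/mol reaction energy in electronic energy between the reactant and the product, each at its lowest located minimum at PBE0-D3(BJ)/def2-TZVP//B3LYP-D3(BJ)/def2-SVP in the gas phase.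

What separates each single point from the geometry's own level, barrier by barrier, in the same order? From B3LYP-D3(BJ)/def2-SVP to B3LYP/6-31G(d)//B3LYP-D3(BJ)/def2-SVP the barrier, counted from the reactant at its lowest located minimum, falls by 1.1 kcal/mol; both barriers are in electronic energy in the gas phase. Next, from B3LYP-D3(BJ)/def2-SVP to M06-2X/def2-TZVP//B3LYP-D3(BJ)/def2-SVP the barrier, counted from the reactant at its lowest located minimum, rises by 3.9 kcal/mol; both barriers are in electronic energy in the gas phase. Finally, from B3LYP-D3(BJ)/def2-SVP to PBE0-D3(BJ)/def2-TZVP//B3LYP-D3(BJ)/def2-SVP the barrier, counted from the reactant at its lowest located minimum, falls by 1.2 kcal/mol; both barriers are in electronic energy in the gas phase.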